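`COCc1cccc([C:1]#[N+:3][S-:7])c1.[CH:9]#[CH:2]>>COCc1cccc(-[c:1]2[n:3][s:7][cH:2][cH:9]2)c1`

`CCOc1cccc([C:1]#[N+:3][S-:7])c1.[CH:9]#[CH:2]>>CCOc1cccc(-[c:1]2[n:3][s:7][cH:2][cH:9]2)c1`

The two reactions drawn here belong to one class: read from left to right, each is a 1,3-dipolar cycloaddition of a nitrile sulfide to an alkyne.

Same in both the methoxymethyl member and the ethoxy member: the partner is acetylene, carbons C9 and C2 joined by a triple bond, each with one hydrogen. Same too is the dipole, the three-atom chain C1, N3, S7, drawn with C1-N3 triple, a formal plus on N3 and a formal minus on S7. C1 is attached to a benzene ring. Two bonds form in each reaction: C1-C9 forms and S7-C2 forms. This closes a five-membered ring of C1, N3, S7, C2 and C9. No bond is drawn as breaking outright. C1-N3 and C9-C2 are triple on the left and ring bonds on the right, and the nitrogen-sulfur bond stays in place.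

The one change is on the benzene ring, meta to the carbon that carries C1. The methoxymethyl member has a methylene there, bonded to the ring and to an ether oxygen bearing a methyl. The ethoxy member has the oxygen bonded straight to the ring, with an ethyl on it. Either group stands on no reacting atom and next to none: three bonds separate its ring carbon from C1. Each product is a neutral isothiazole with the substituted benzene ring on C1.

The level B3LYP-D3(BJ)/def2-SVP and the gas phase hold for every barrier here; both kinds of energy are asked on one set of geometries, optimised at B3LYP-D3(BJ)/def2-SVP, with the harmonic frequencies from there; the zero of both barriers is the separated molecules; which barrier is the lower is said only for gaps over 1.0 kcal/mol; the zero-point-corrected energy is the electronic energy plus the zero-point energy of the harmonic vibrations. In electronic energy, the methoxymethyl member has a barrier of 6.3 kcal/mol and the ethoxy member one of 7.3 kcal/mol; with 1.0 kcal/mol between the two, the barriers are too close to call. In the zero-point-corrected energy the calculation gives 7.0 kcal/mol for the methoxymethyl member and 8.1 kcal/mol for the ethoxy member, a gap of 1.1 kcal/mol with the methoxymethyl member as the lower. Going from electronic energy to the zero-point-corrected energy, the barrier of the methoxymethyl member moves by +0.7 kcal/mol, that of the ethoxy member by +0.8 kcal/mol; with its sign, as the ethoxy member's barrier less the methoxymethyl member's, the gap reads +1.0 kcal/mol and then +1.1 kcal/mol: a move of 0.1 kcal/mol. Taking the counted pairs of the class together, 312 pairs of 247 reactions, by size, the median move is 0.4 kcal/mol for a barrier and 0.1 kcal/mol for a gap, and eight gaps of ten move by 0.3 kcal/mol or less; 99 of the pairs have a gap that is called in electronic energy: in the zero-point-corrected energy the order is kept in 96 of these, turned round in none and too close to call in 3; this pair is among those counted. As for a further pair of this class, take the gap in electronic energy as the estimate of the gap in the zero-point-corrected energy, usually to within 0.3 kcal/mol; a barrier by itself moves by 0.4 kcal/mol in the median, at least twice as far as a gap (0.1 kcal/mol); what is counted is how the change of the kind of energy carries through a pair, not the error of the harmonic treatment. This pair's own move of the gap, 0.1 kcal/mol, lies within the 0.3 kcal/mol of eight in ten; in electronic energy the two are too close to call; in the zero-point-corrected energy the methoxymethyl member has the lower barrier.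

How often such an estimate holds was counted on some computed cases of the class; for further cases it may hold less often.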